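In `O=[C:4]1[CH:2]=[CH:6][C@@H:7]1F>>O=[C:4]=[CH:2]/[CH:6]=[CH:7]/F`, a carbonyl oxygen sits on C4, and a fluorine and a hydrogen sit on C7. As drawn, from left to right, this step is an electrocyclic ring opening of a cyclobutenone to a vinylketene. The reactant is a four-membered cyclic ketone with one carbon-carbon double bond in the ring. Its ring runs from C4 through C2 and C6 to C7 and closes by the bond from C7 to C4. C2 and C6 each bear one hydrogen and are joined by the ring double bond, and C7 is the stereocentre of the reactant. The product is an open chain of four carbons, with C4 and C7 at its ends. C4-C7 breaks, and no new pair of atoms is bonded. C4-C2 rises to a double bond, which gives the ketene unit, with C4 bonded to oxygen and C2. C6-C7 rises to a double bond, drawn trans, with the fluorine at the chain end. C2-C6 drops to a single bond between the two double-bond units. The comparison is of electronic energies in the gas phase; both levels are run on one set of geometries, from B3LYP-D3(BJ)/def2-SVP; each reaction energy is taken between the reactant and the product, each at its lowest located minimum. This step's reaction energy is -7.4 kcal/mol at B3LYP-D3(BJ)/def2-SVP and -3.3 kcal/mol at ωB97M-V/def2-TZVP, a shift of +4.1 kcal/mol. Among the 919 steps counted for this class, shifts run from +1.2 kcal/mol to +4.1 kcal/mol in eight cases of ten, with a median of +2.6 kcal/mol; this step is among those counted and lies at the upper end of that span. For a further step in this class, its reaction energy at B3LYP-D3(BJ)/def2-SVP plus 2.6 kcal/mol stands for the one at ωB97M-V/def2-TZVP, usually to within 1.5 kcal/mol, as far as that span reaches from the median; that margin is on the change of level alone. Worked on this step, -7.4 kcal/mol plus 2.6 kcal/mol makes -4.8 kcal/mol; at ωB97M-V/def2-TZVP the calculation gives -3.3 kcal/mol; the difference, 1.5 kcal/mol, is inside the margin.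

How often such an estimate holds was counted on some computed cases of the class; for further cases it may hold less often.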